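The dipole `C=CC[N+:2](=[CH2:3])[O-:7]` carries an allyl group on N2, an unsubstituted methylene end at C3 and a formally negative oxygen, O7, on the formally positive nitrogen. Its partner `CCO[C:9]#[CH:5]` is an alkyne with an ethoxy group on C9 and a single hydrogen on C5. In the product `C=CC[N:2]1[CH2:3][C:9](OCC)=[CH:5][O:7]1` two new bonds are drawn: C3-C9 forms and O7-C5 forms. C3-N2 drops to a single bond, and the triple bond of the alkyne is drawn as a ring double bond. The drawn product ring has five members and keeps the nitrogen-oxygen link.

The forecaster reasoned that the ethoxy group pushes electron density toward the hydrogen-bearing alkyne carbon. It reasoned that the dipole oxygen is the more nucleophilic terminus, so that joining it to this carbon would be the mismatched orientation. The barrier was therefore expected to lie above that of a well-matched pair. The forecaster thought that the small dipole and the activated alkyne should still keep it within the range usual for such cycloadditions. For the reaction energy, the forecaster argued that two pi bonds are traded for two sigma bonds and that an alkyne should release more than an alkene. The forecaster expected this release to be tempered by the weak nitrogen-oxygen bond that stays in the ring.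

A convention comes before any energy: unless something else is named, an energy here is an electronic energy at ωB97M-V/def2-TZVP on geometries from B3LYP-D3(BJ)/def2-SVP in the gas phase, and a barrier is counted from the separated molecules. For the saddle point, in which the reacting atoms form a ring of five atoms, the calculation finds a barrier of 13.2 kcal/mol in electronic energy above the separated molecules at ωB97M-V/def2-TZVP//B3LYP-D3(BJ)/def2-SVP in the gas phase. As to this height, the blind forecast of 14.0 kcal/mol for the barrier in electronic energy above the separated molecules at ωB97M-V/def2-TZVP//B3LYP-D3(BJ)/def2-SVP in the gas phase came out 0.8 kcal/mol too high, which counts as a hit. The product side is reached with a -55.5 kcal/mol reaction energy in electronic energy between the separate, relaxed molecules of the two sides at ωB97M-V/def2-TZVP//B3LYP-D3(BJ)/def2-SVP in the gas phase. The blind forecast of -52.0 kcal/mol for the reaction energy in electronic energy between the separate, relaxed molecules of the two sides at ωB97M-V/def2-TZVP//B3LYP-D3(BJ)/def2-SVP in the gas phase came out 3.5 kcal/mol too high.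

The same saddle point can be quoted in other kinds of energy. With the vibrational ground level counted in, going from electronic energy to electronic energy with zero-point energy at B3LYP-D3(BJ)/def2-SVP in the gas phase moves the barrier, counted from the separated molecules, by 1.0 kcal/mol, which counts as about the same. The enthalpy of activation is the difference between saddle point and reactants once zero-point energy, thermal energy and the pressure-volume term have been added to the electronic energy of each. For this step, going from electronic energy to enthalpy at B3LYP-D3(BJ)/def2-SVP in the gas phase moves the barrier, counted from the separated molecules, by 0.5 kcal/mol, which counts as about the same. The next kind is the free energy, where going from electronic energy to free energy (harmonic, 1 atm) at B3LYP-D3(BJ)/def2-SVP in the gas phase raises the barrier, counted from the separated molecules, by 13.3 kcal/mol. The resulting value is a barrier of 26.5 kcal/mol in free energy (harmonic, 1 atm) above the separated molecules at ωB97M-V/def2-TZVP//B3LYP-D3(BJ)/def2-SVP in the gas phase. If the low modes are treated differently, the result is a barrier of 27.3 kcal/mol in free energy (low modes after Grimme, 1 atm) above the separated molecules at ωB97M-V/def2-TZVP//B3LYP-D3(BJ)/def2-SVP in the gas phase. The standard state is the remaining choice, and the harmonic treatment then yields a barrier of 24.6 kcal/mol in free energy (harmonic, 1 M) above the separated molecules at ωB97M-V/def2-TZVP//B3LYP-D3(BJ)/def2-SVP in the gas phase.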